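Exam question: trace the step `c1csc([C:9]#[N+:7][O-:8])c1.C1CC1[CH:4]=[CH2:6]>>c1csc([C:9]2=[N:7][O:8][CH2:6][C@@H:4]2C2CC2)c1` along its path, and state the height of its barrier and the place of its transition state.

Two bonds have to be made, C9-C4 and O8-C6. No bond has to be broken outright: C4-C6 drops to a single bond, and C9-N7, drawn triple on the reactant side, is drawn double on the product side. One molecule, `[O-:8][N+:7]#[C:9]c1cccs1`, carries a thiophene ring on C9, and from C9 a chain runs through N7 to O8, with a formal positive charge on N7 and a formal negative charge on O8. The other, `[CH2:6]=[CH:4]C1CC1`, has its double bond between C4 and C6; C4 bears a cyclopropyl group and C6 is the methylene end. C9 and O8 are the two ends of the chain, C4 and C6 the two ends of the double bond, and the drawing joins C9 to C4 and O8 to C6. The product `c1csc([C:9]2=[N:7][O:8][CH2:6][C@@H:4]2C2CC2)c1` thus holds a new ring of five atoms. Going round it from C9, one meets N7, O8, C6 and C4, and the double bond of the ring stands between C9 and N7. The thiophene ring stays on C9, the cyclopropyl group stays on C4, and the formal charges on N7 and O8 are gone.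

As drawn, from left to right, this step is a 1,3-dipolar cycloaddition of a nitrile oxide to an alkene.

For what comes next, the level is B3LYP-D3(BJ)/def2-SVP in the gas phase, the energies are given in electronic energy and a barrier is counted from the complex of the two partners, unless something else is named. Likewise, bond orders are Wiberg bond orders in the IAO basis. The path runs in one stage.

Take the two new bonds, C9-C4 and O8-C6, at a point close to the reactant end. 2% into the stretch of the path in which the bonds change, the electronic energy at B3LYP-D3(BJ)/def2-SVP in the gas phase stands at 10.4 kcal/mol above the complex of the two partners; C9-C4 is 2.59 Å long (bond order 0.05), O8-C6 is 2.55 Å long (0.05).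

Where does the transition state lie? The transition state comes at 35% of the stretch of the path in which the bonds change. How far have the bond changes come there? Judged by how far the bond changes have come at the transition state, 29% on average (under 40% early, over 60% late), the transition state is early; the per cent of the stretch says where it lies on the way, which is another measure.

How high is the barrier? The climb comes out as a barrier of 17.1 kcal/mol above the complex of the two partners, in electronic energy at B3LYP-D3(BJ)/def2-SVP in the gas phase. Beside it stands a barrier of 19.3 kcal/mol above the complex of the two partners, in electronic energy at ωB97M-V/def2-TZVP//B3LYP-D3(BJ)/def2-SVP in the gas phase.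

The same two bonds, C9-C4 and O8-C6, can now be read at the transition state. 35% into the stretch of the path in which the bonds change, the electronic energy at B3LYP-D3(BJ)/def2-SVP in the gas phase stands at 17.1 kcal/mol above the complex of the two partners; C9-C4 is 2.21 Å long (bond order 0.29), O8-C6 is 2.25 Å long (0.25). From the point at 35% of that stretch the energy has 52.1 kcal/mol yet to fall to the minimum at the product end of the path. The calculation gives a reaction energy that comes to -35.0 kcal/mol between the minima at the two ends of the path, in electronic energy at B3LYP-D3(BJ)/def2-SVP in the gas phase. With the geometries unchanged, a better level, ωB97M-V/def2-TZVP, gives this step a reaction energy of -44.2 kcal/mol.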